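`C[C@H:3]1[CH2:1][C@@:5]2(O)C[C@@H:2]12`

Which of the bonds C3-C2, C1-C5, C3-C1 and C5-C2 break, which become double bonds in `C[C@H:3]1[CH2:1][C@@:5]2(O)C[C@@H:2]12>>C[CH:3]=[CH2:1].O[C:5]1=[CH:2]C1`, and what barrier does this step carry?

In this step, as in every member of its class, two carbon-carbon bonds break and two carbon-carbon single bonds become double bonds; the members are steps that start from one molecule, all from two public data sets and recomputed here. The class takes in which changing bonds share an atom and leaves out all else in a structure; in size the members go up to 10 non-hydrogen atoms.

The answer starts from the reactant `C[C@H:3]1[CH2:1][C@@:5]2(O)C[C@@H:2]12`, a bicyclic alcohol with five ring carbons. Its four-membered ring runs C3, C1, C5, C2. C5 and C2 also belong to a three-membered ring, whose third atom is an unlabelled methylene carbon. C5 bears the hydroxyl group and no hydrogen, C3 bears the methyl group and one hydrogen, C2 bears one hydrogen and C1 two hydrogens. C3, C5 and C2 are drawn with a defined configuration. C3-C2 and C1-C5 break, and these two bonds have no atom in common. At the saddle point the reacting atoms form a ring of four atoms. C3-C1 rises to a double bond in `[CH2:1]=[CH:3]C`, propene, with the methyl group on C3 and a methylene end at C1. C5-C2 rises to a double bond in `O[C:5]1=[CH:2]C1`, a cyclopropene, with the hydroxyl group on C5 and one hydrogen on C2.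

Measured from the minimum at the reactant end of the path, the two barriers share one level, B3LYP-D3(BJ)/def2-SVP in the gas phase, which also gave geometries and harmonic frequencies; in this class one molecule passes through the saddle point. To the electronic barrier is added the change in zero-point energy, the energy that a molecule's vibrations keep even at absolute zero. This step's barrier: 96.4 kcal/mol in electronic energy, 92.0 kcal/mol with zero-point energy; the correction is -4.4 kcal/mol. Four in five of 63 counted steps of the class show a correction from -4.4 kcal/mol to -2.0 kcal/mol, median -3.1 kcal/mol; this step's correction lies at the lower end of that range. On a further step of the class take 3.1 kcal/mol off the electronic barrier and keep a margin of 1.3 kcal/mol: that held in at least four of five counted steps. Applied here the rule yields 93.3 kcal/mol, the calculation 92.0 kcal/mol; that leaves 1.3 kcal/mol, which is inside the margin.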